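Bonds to sort out in `CC(=O)[C:2]#[N+:1][O-:4].CS/[CH:6]=[CH:5]/C>>CS[C@H:6]1[O:4][N:1]=[C:2](C(C)=O)[C@@H:5]1C`: C2-C5 and O4-C6 are the two new bonds, and nothing has to break outright. The rest of the work is bond order, so start with who carries what. The first reactant, `CC(=O)[C:2]#[N+:1][O-:4]`, is a nitrile oxide: C2 bears an acetyl group and is triple-bonded to N1, N1 carries the formal plus, and O4 hangs singly on N1 with the formal minus. The second reactant, `C/[CH:5]=[CH:6]/SC`, is a trans alkene, double bond C5-C6, with a methylthio group on C6 and a methyl group on C5. So there is a three-atom unit C2, N1, O4 and a two-atom unit C5, C6, and the new bonds tie end to end. Which end goes where is read from the product, `CS[C@H:6]1[O:4][N:1]=[C:2](C(C)=O)[C@@H:5]1C`: C2 bonds to C5, the carbon with the methyl group, and O4 bonds to C6, the carbon with sulfur. Walk the product ring: O4, N1, C2, C5, C6, back to O4, five atoms in all, with one oxygen, one nitrogen and three carbons. Inside that ring C2-N1 drops to a double bond, and the acetyl group stays on C2. C5-C6 drops to a single bond, and C5 and C6 are now stereocentres as drawn. N1-O4 is drawn single on both sides, so the drawing alone gives it no change to report. The formal charges on N1 and O4 are gone in the drawn product. The acetyl group, the methyl groups and the sulfur sit outside the list of changing bonds. All of this belongs to one step, and at the saddle point the reacting atoms C2, N1, O4, C6 and C5 form a ring of five atoms. How high is the climb to that saddle point?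

Energies are electronic, at B3LYP-D3(BJ)/def2-SVP; the barrier is counted from the complex of the two partners; each number in a solvent rests on single points at the gas-phase geometries and is set against the gas phase; 0.5 kcal/mol or less counts as about the same. The calculation gives the step a barrier of 11.9 kcal/mol in the gas phase. In the conductor-like model acetonitrile lowers the barrier by 0.2 kcal/mol and toluene lowers it by 0.1 kcal/mol: both count as about the same as in the gas phase. In SMD acetonitrile lowers the barrier by 0.2 kcal/mol and toluene raises it by 0.1 kcal/mol: both count as about the same as in the gas phase. Which of the two continuum models is used, the conductor-like one or SMD, moves the barrier by no more than 0.5 kcal/mol for either solvent. Charges are IAO charges. The labelled atoms are C2, N1 and O4 of the nitrile oxide and C5 and C6 of the alkene: C2-C5 and O4-C6 form, C2-N1 drops to a double bond, C5-C6 drops to a single bond, and N1-O4 is drawn single on both sides. The labelled atoms bear 0.18 e less charge, whatever its sign, at the transition state than at the reactant end of the path. In every 100 steps computed alike whose labelled atoms bear over 0.10 e less charge, signs aside, at the transition state, acetonitrile in the conductor-like model lowers the barrier in 31, raises it in 33 and leaves it about the same in 36: this step belongs to the 36 with about the same barrier; in SMD acetonitrile leaves this step's barrier about the same.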